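Let us start with what stands on the board, `C[CH:7]([N:3]1[CH2:9][CH2:6]1)[CH3:5]>>C/[CH:7]=[N:3]/[CH3:5].[CH2:9]=[CH2:6]`. The reactant `C[CH:7]([CH3:5])[N:3]1[CH2:9][CH2:6]1` has a three-membered ring made of N3, C9 and C6. N3 carries an isopropyl group through C7, and C7 in turn holds two methyl groups and one hydrogen. One of those methyl carbons is C5.

Now we read the products. In `C/[CH:7]=[N:3]/[CH3:5]` the methyl carbon C5 sits on N3, and C7 keeps only its other methyl group and its hydrogen. The second product is `[CH2:9]=[CH2:6]`. So C5-C7 breaks and C5-N3 forms, which is a methyl shift from carbon to the neighbouring nitrogen. N3-C9 breaks and N3-C6 breaks, and the two ring carbons leave as one fragment. C7-N3 rises to a double bond, and C9-C6 rises to a double bond as well. All of this is drawn as one step.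

The saddle point and the minima on both sides of it were optimised at B3LYP-D3(BJ)/def2-SVP, and the other levels are single points on those geometries. Here we fix our convention: unless something else is named, an energy here is an electronic energy at B3LYP-D3(BJ)/def2-SVP in the gas phase, and a barrier is counted from the minimum at the reactant end of the path.

What is open? How high is the barrier for a step that rearranges this many bonds? And how far does that number differ when we take it at another level?

We take the shifts in turn. For the one level, going from B3LYP-D3(BJ)/def2-SVP to M06-2X/def2-TZVP//B3LYP-D3(BJ)/def2-SVP, in electronic energy in the gas phase, moves the barrier, counted from the minimum at the reactant end of the path, by 0.6 kcal/mol, which counts as about the same. For the other level, going from B3LYP-D3(BJ)/def2-SVP to ωB97M-V/def2-TZVP//B3LYP-D3(BJ)/def2-SVP, in electronic energy in the gas phase, lowers the barrier, counted from the minimum at the reactant end of the path, by 3.1 kcal/mol.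

Then the barriers themselves, in the same order: on the geometries optimised at B3LYP-D3(BJ)/def2-SVP, the saddle point's and those of the minima on both sides, the barrier in electronic energy above the minimum at the reactant end of the path in the gas phase comes to 90.8 kcal/mol at B3LYP-D3(BJ)/def2-SVP, 91.4 kcal/mol at M06-2X/def2-TZVP and 87.7 kcal/mol at ωB97M-V/def2-TZVP.

That leaves the two ends of the path. At the geometry's own level we find a 7.8 kcal/mol reaction energy in electronic energy between the minima at the two ends of the path at B3LYP-D3(BJ)/def2-SVP in the gas phase. The next single points yield a 12.7 kcal/mol reaction energy in electronic energy between the minima at the two ends of the path at M06-2X/def2-TZVP//B3LYP-D3(BJ)/def2-SVP in the gas phase. The remaining ones come to a 10.1 kcal/mol reaction energy in electronic energy between the minima at the two ends of the path at ωB97M-V/def2-TZVP//B3LYP-D3(BJ)/def2-SVP in the gas phase.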